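`CO[C:3]1=[CH:6][CH:8]=[CH:5]C1.FC(F)[CH:4]=[O:1]>>CO[C@:3]12C[C@H:5]([CH:8]=[CH:6]1)[C@@H:4](C(F)F)[O:1]2`

`CO[C:3]1=[CH:6][CH:8]=[CH:5]C1.CCC[CH:4]=[O:1]>>CCC[C@@H:4]1[C@@H:5]2C[C@@:3](OC)([CH:6]=[CH:8]2)[O:1]1`

Taken from left to right as drawn, each of the two reactions is a hetero-Diels-Alder reaction of a diene with a heterodienophile.

In the difluoromethyl member and the propyl member alike, the left-hand side holds the same diene: a five-membered carbon ring with a methoxy group on C3, double bonds at C6-C3 and C5-C8, and a methylene carbon joining C3 to C5. Beside it stands an aldehyde with its double bond at C4-O1, `[O:1]=[CH:4]C(F)F` in the difluoromethyl member and `CCC[CH:4]=[O:1]` in the propyl member. The right-hand side of each reaction is one bicyclic molecule. It has two bonds that the left-hand side lacks, C5-C4 and C3-O1. These close a six-membered ring of C3, O1, C4, C5, C8 and C6, bridged by the methylene carbon between C3 and C5. C4-O1 drops to a single bond. C6-C3 drops to a single bond, and C5-C8 drops to a single bond. C8-C6 rises to a double bond. The one group that is changed is difluoromethyl in the difluoromethyl member and propyl in the propyl member. On the left-hand side it stands on C4, the aldehyde carbon. On the right-hand side it stands on C4 again, now a ring carbon bonded to C5 and O1. On each side, then, the group is attached directly to an atom whose bonds change.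

Only the level changes; the reaction energies stay electronic and in the gas phase; lower means further towards the negative; at 1.0 kcal/mol or less apart, two reaction energies are too close to call; one definition serves both members: right-hand side less left-hand side, taken between the separate, relaxed molecules of the two sides; structures are not part of the comparison: reactants and products are those optimised at B3LYP-D3(BJ)/def2-SVP for both levels.

At B3LYP-D3(BJ)/def2-SVP the difluoromethyl member shows a reaction energy of -18.9 kcal/mol, the propyl member one of -9.4 kcal/mol, so that the difluoromethyl member lies 9.5 kcal/mol lower.

Taken at ωB97M-V/def2-TZVP, the reaction energy is -20.9 kcal/mol in the difluoromethyl member's case and -13.3 kcal/mol in the propyl member's, so that the difluoromethyl member lies 7.6 kcal/mol lower.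

The difference, the propyl member's reaction energy less the difluoromethyl member's, is itself a reaction energy: that of a formal exchange, the propyl member's reaction run forwards and the difluoromethyl member's run backwards.

Putting ωB97M-V/def2-TZVP in place of B3LYP-D3(BJ)/def2-SVP shifts the difluoromethyl member's reaction energy by -2.0 kcal/mol and the propyl member's by -3.9 kcal/mol: the difference goes from +9.5 kcal/mol to +7.6 kcal/mol, a change of 1.9 kcal/mol.

From 1,358 reactions of this class 1,499 pairs were formed and counted: a pair's difference changes by a median of 0.5 kcal/mol, against 1.3 kcal/mol for a reaction energy alone, both as sizes; in eight pairs out of ten the change is 1.3 kcal/mol or less; a lower member is named at B3LYP-D3(BJ)/def2-SVP in 1,075 pairs; at ωB97M-V/def2-TZVP that member stays lower in 960, gives way in 2, and the call is too close in 113; this pair is one of the pairs counted for the class.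

For one more pair from the class, take the difference at ωB97M-V/def2-TZVP to be its value at B3LYP-D3(BJ)/def2-SVP: within 1.3 kcal/mol of that value eight times out of ten; the lower member stays the lower in 960 of 1,075 pairs that can be ranked; for a single reaction energy the median shift is 1.3 kcal/mol: at least twice a difference's 0.5 kcal/mol; what is measured is the change of level, not the error of either level.

This pair's own difference changes by 1.9 kcal/mol between the two settings, outside the rule's 1.3 kcal/mol; the difluoromethyl member stays the lower member, at B3LYP-D3(BJ)/def2-SVP and at ωB97M-V/def2-TZVP.

How often such an estimate holds was counted on some computed cases of the class; for further cases it may hold less often.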